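`COC(=O)C[N+:1](=[CH2:6])[O-:3].Clc1ccc([C:4]#[CH:5])cc1`

What happens, bond by bond, when this nitrone meets this alkyne?

Begin with the ring of five atoms in which the bonds change: C6, N1, O3, C5 and C4. Here is the reaction as drawn, with those atoms labelled: `COC(=O)C[N+:1](=[CH2:6])[O-:3].Clc1ccc([C:4]#[CH:5])cc1>>COC(=O)C[N:1]1[CH2:6][C:4](c2ccc(Cl)cc2)=[CH:5][O:3]1`. As drawn, from left to right, this step is a 1,3-dipolar cycloaddition of a nitrone to an alkyne.

Let us read the drawing slowly, atom by atom. On the left, N1 carries a formal positive charge and O3, bonded to it, a formal negative charge. N1 is double-bonded to the methylene carbon C6, and its third substituent is a methylene group bearing the ester group. In the other partner, C4 and C5 share a triple bond; C4 carries the chlorinated benzene ring and C5 carries a hydrogen.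

Now the right side. C6 is bonded to C4 and O3 to C5, so the ring closes, and the drawing shows no formal charges there. Read around it: N1 to C6, C6 to C4, C4 to C5, C5 to O3, O3 back to N1. Two bonds form, C6-C4 and O3-C5. C6-N1 drops to a single bond. C4-C5 is drawn as a double bond on the right. N1-O3 is drawn single on both sides. Keep that loop in mind as we go along the path from the left side to the right.

What the drawing leaves open is the path itself, and for that we turn to the calculation. The level is B3LYP-D3(BJ)/def2-SVP in the gas phase, the energies are given in electronic energy and a barrier is counted from the complex of the two partners, unless something else is named. Bond orders are Wiberg bond orders in the IAO basis.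

Take the pairs that end up bonded, C6 with C4 and O3 with C5: 4% into the stretch of the path in which the bonds change, the electronic energy at B3LYP-D3(BJ)/def2-SVP in the gas phase stands at 8.0 kcal/mol above the complex of the two partners; C6-C4 is 2.71 Å long (bond order 0.06), O3-C5 is 2.41 Å long (0.08).

Where does the transition state lie? The transition state is reached at 40% of the stretch of the path in which the bonds change. Judged by how far the bond changes have come at the transition state, 31% on average (under 40% early, over 60% late), the transition state is early; the per cent of the stretch says where it lies on the way, which is another measure. The path has to cross a barrier of 15.4 kcal/mol above the complex of the two partners, in electronic energy at B3LYP-D3(BJ)/def2-SVP in the gas phase. Beside that figure stands a barrier of 18.0 kcal/mol above the complex of the two partners, in electronic energy at ωB97M-V/def2-TZVP//B3LYP-D3(BJ)/def2-SVP in the gas phase.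

Do the two new bonds change one after the other, or at the same time? Along the path C6-C4 and O3-C5 change together. C6-C4 reaches half of its change at 54% of the stretch of the path in which the bonds change, and O3-C5 reaches half of its change at 55% of that stretch. And how do the two stand at the transition state? O3-C5 and C6-C4 are about equally far along at the transition state. The path runs in one stage.

Now keep your eye on C6-C4 and O3-C5 once more: 74% into the stretch of the path in which the bonds change, the electronic energy at B3LYP-D3(BJ)/def2-SVP in the gas phase stands at 4.8 kcal/mol below the complex of the two partners; C6-C4 is 1.86 Å long (bond order 0.76), O3-C5 is 1.70 Å long (0.79). The path goes on beyond the point at 74% of that stretch: the energy there is still 38.8 kcal/mol above the minimum at the product end of the path. The step as a whole has a reaction energy of -43.6 kcal/mol between the minima at the two ends of the path, in electronic energy at B3LYP-D3(BJ)/def2-SVP in the gas phase.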